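`Fc1ccc([C+]([CH:5]=[CH2:2])[CH:6]=[CH2:4])cc1>>Fc1ccc(C2=[CH:6][CH2:4][CH2:2][CH+:5]2)cc1`

`C1CCC([C+]([CH:5]=[CH2:2])[CH:6]=[CH2:4])C1>>C1CCC(C2=[CH:6][CH2:4][CH2:2][CH+:5]2)C1`

Each of the two reactions drawn here, read from left to right, is a 4 pi electrocyclic ring closure of a pentadienyl cation.

Single change between the two structures: the 4-fluorophenyl member carries a 4-fluorophenyl ring, a benzene ring with fluorine opposite the point of attachment, and the cyclopentyl member carries a cyclopentyl ring, a saturated ring of five carbons. Everything else in the drawings is the same. Each reactant is an open chain of five carbons with the positive charge drawn on the unlabelled central carbon, which has two vinyl arms: C5 joined to the methylene end C2, and C6 joined to the methylene end C4. In both members the new bond is C2-C4, between the two methylene ends, and it closes the ring. C2-C5 drops to a single bond. C6-C4 drops to a single bond. The drawings show no bond breaking. The changed group stands on the central carbon, which is bonded to C5 and C6 and sits two bonds from each of C2 and C4. Each product is a cation with a five-membered carbon ring. There the central carbon is double-bonded to C6, the charge is drawn on C5, and the group stays on the central carbon.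

A gap is called only where it is larger than 1.0 kcal/mol; the numbers compared are barriers at B3LYP-D3(BJ)/def2-SVP in the gas phase; the zero of both barriers is the reactant at its lowest located minimum; no structure is optimised anew for the other kind of energy: geometries and harmonic frequencies are those of B3LYP-D3(BJ)/def2-SVP; a free energy here means 298.15 K and an ideal gas at 1 atm for every molecule.

In electronic energy the calculation gives 14.9 kcal/mol for the 4-fluorophenyl member and 11.0 kcal/mol for the cyclopentyl member; the cyclopentyl member's is the lower by 3.9 kcal/mol.

For the 4-fluorophenyl member the barrier in free energy is 14.8 kcal/mol, for the cyclopentyl member it is 11.0 kcal/mol, a gap of 3.8 kcal/mol with the cyclopentyl member as the lower.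

Between electronic energy and free energy the two barriers move by -0.1 kcal/mol (the 4-fluorophenyl member) and 0.0 kcal/mol (the cyclopentyl member); the gap, the cyclopentyl member's barrier less the 4-fluorophenyl member's, goes from -3.9 kcal/mol to -3.8 kcal/mol: a move of 0.1 kcal/mol.

For the 72 pairs counted in this class, which 38 reactions make up, a single barrier moves by a median of 0.1 kcal/mol, the gap of a pair by a median of 0.2 kcal/mol, signs left aside; eight of ten gaps stay within 0.8 kcal/mol; the order that is called in electronic energy, in 61 pairs, stands in free energy in 59, is turned round in none and is too close to call in 2; this pair is one of those counted.

As for a further pair of this class, the gap in electronic energy stands for the gap in free energy, give or take 0.8 kcal/mol in eight cases of ten; a barrier by itself moves by 0.1 kcal/mol in the median, no further than a gap (0.2 kcal/mol); what is counted is what the change of the kind of energy does to a pair's gap, not the error of the harmonic treatment.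

This pair's gap moves by 0.1 kcal/mol, within the allowance of 0.8 kcal/mol; the order of the two holds, with the cyclopentyl member the lower in electronic energy as in free energy.

How often such an estimate holds was counted on some computed cases of the class; for further cases it may hold less often.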